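On seeing the structures, the forecaster thought of a shift of the carbamoyl carbon from nitrogen to the terminal alkene carbon. The reactant `C[C:1]([N:5](O)[C:2](N)=O)=[CH2:3]` carries that carbon, C2, on N5, and N5 also bears a hydroxyl group and the alkenyl carbon C1. In the product `C/[C:1](=[N:5]\O)[CH2:3][C:2](N)=O` the same carbon sits on C3. Between the two drawn structures C2-N5 breaks and C3-C2 forms. The double bond is redrawn as well: C3-C1 drops to a single bond, and C1-N5 rises to a double bond. The reacting atoms form a ring of four atoms at the transition state.

The forecaster reasoned that a migration through so small a ring would be costly. It reasoned that the overlap among the nitrogen lone pair, the alkene pi system and the carbonyl carbon would be poor. The barrier was therefore expected to be high. The forecaster argued that some features should moderate the cost. In the forecaster's view the nitrogen would feed electron density into the alkene, so that C3 would be ready to attack C2. The forecaster thought that the hydroxyl group and the amino group would stabilise charge separation at the transition state. The forecaster judged the product to be favoured in energy, so that the transition state should not be pushed late. The forecaster pictured both bonds as made and broken to a comparable degree, and it concluded that the transition state would be central. The breaking bond was expected to be clearly stretched, and the forming bond was expected to be somewhat the longer of the two.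

The geometry of the saddle point comes before any energy. The calculation gives 1.64 Å for C2-N5 and 2.05 Å for C3-C2 at the transition state. A word on definitions is needed for what comes next: by bond order is meant the Wiberg bond order in the IAO basis, by charge the IAO charge, at B3LYP-D3(BJ)/def2-SVP on the data set's geometries. The calculation assigns the migrating carbon a C2-N5 bond order of 0.65 at the transition state and a C3-C2 bond order of 0.45. On how far each has come: C2-N5 stands at 40% of its change in bond order, and C3-C2 stands at 47% of its change in bond order. On average the two forming and breaking bonds stand at 43% of their change in bond order. The two bonds of the redrawn double bond show a C3-C1 bond order of 1.20 and a C1-N5 bond order of 1.56. For the distribution of charge the calculation gives a charge of 0.46 e on C2, a charge of -0.47 e on C3 and a charge of 0.03 e on N5.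

The question of height requires a convention: the level is B3LYP-D3/TZVP in the gas phase and the energies are given in electronic energy, unless something else is named; a barrier is counted from the reactant as the data set optimised it on its own. Bond orders and charges are ours, at B3LYP-D3(BJ)/def2-SVP on the geometries of the RGD1 data set; the energies are that set's own, at B3LYP-D3/TZVP; the set assigned the saddle point to this reaction with a trained classifier, and it reports no path followed from it at a DFT level. The data set lists this step in the opposite direction: the side told here as the reactant is the one that it lists as the product, and the barrier told here is counted from the data set's own energies of the saddle point and of that side. For the shift the calculation gives a barrier in electronic energy at B3LYP-D3/TZVP in the gas phase (above the reactant as the data set optimised it on its own) that comes to 50.6 kcal/mol. Between the two sides it gives a -12.6 kcal/mol reaction energy in electronic energy at B3LYP-D3/TZVP in the gas phase (between the molecules of the two sides, each as the data set optimised it on its own). The back reaction faces a 63.2 kcal/mol reverse barrier in electronic energy at B3LYP-D3/TZVP in the gas phase (above the product as the data set optimised it on its own).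

The verdicts can now be taken item by item. On the position of the transition state: the blind forecast that the transition state would be central holds: the transition state is central. On the breaking bond: the blind forecast of 1.95 Å for C2-N5 at the transition state was 0.31 Å too long. On the forming bond: the forecast of 2.05 Å for C3-C2 was exactly right, which counts as a hit. On the height: the blind forecast of 38.0 kcal/mol for the barrier in electronic energy at B3LYP-D3/TZVP in the gas phase (above the reactant as the data set optimised it on its own) was 12.6 kcal/mol too low.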